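I begin with the drawing: `FC(F)(F)[C:7]([CH:4]=[CH2:2])=[CH2:3].FC[CH:5]=[O:9]>>FC[C@@H:5]1[CH2:3][C:7](C(F)(F)F)=[CH:4][CH2:2][O:9]1`.

The forecaster thought that both new bonds would form in one transition state, to unequal degrees. It reasoned that C5 would be the electrophilic end of the carbonyl. It reasoned that O9 would be a poor partner until C3-C5 had advanced. So C3-C5 should be clearly shorter than C2-O9 at the transition state. Next came the cost of the climb. The forecaster thought that the trifluoromethyl group on C7 would pull electron density out of the diene. It judged that neither partner would be rich in electrons. It argued that the pairing would be poorly matched. It expected a large entropic penalty in free energy as well. The forecaster concluded that all of this would push the barrier up. The forecaster weighed how far the reaction would run downhill and how far both bonds would have formed, and it concluded that the transition state would be central.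

Now I read the structures myself and commit to the bookkeeping.

The step drawn here, read from left to right, is a hetero-Diels-Alder reaction of a diene with a heterodienophile.

Partner A is `[CH2:2]=[CH:4][C:7](=[CH2:3])C(F)(F)F`, which bears C2, C3, C4 and C7, and partner B is `[O:9]=[CH:5]CF`, which bears C5 and O9.

Two bonds must form. C3-C5 forms at the carbonyl carbon. C2-O9 forms at the oxygen. That closes a six-membered ring. C7-C4 rises to a double bond. C3-C7 drops to a single bond. C4-C2 drops to a single bond. C5-O9 drops to a single bond. That settles the drawn changes, and I turn to the path.

The path runs in one stage.

So there is one saddle point to inspect, and I take its geometry first. The optimised structure has a C3-C5 distance of 2.05 Å at the transition state. The forecast of 2.08 Å for C3-C5 proved 0.03 Å too long, which counts as a hit.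

I move to the oxygen end. There I find a C2-O9 distance of 2.03 Å. The forecast of 2.35 Å for C2-O9 proved 0.32 Å too long.

For scale, I check the finished ring. It has a C3-C5 distance of 1.53 Å at the product end of the path and a C2-O9 distance of 1.41 Å.

Now the energies. The level is ωB97X-D/def2-TZVP//B3LYP-D3(BJ)/def2-SVP in the gas phase, the energies are given in free energy (harmonic, 1 M) and a barrier is counted from the separated molecules, unless something else is named.

I start with the whole step. It comes out with a -14.7 kcal/mol reaction energy between the separate, relaxed molecules of the two sides, in free energy (harmonic, 1 M) at ωB97X-D/def2-TZVP//B3LYP-D3(BJ)/def2-SVP in the gas phase.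

Then I take the saddle point apart. Partner A pays an electronic distortion energy of partner A of 24.7 kcal/mol at B3LYP-D3(BJ)/def2-SVP in the gas phase.

Partner B pays an electronic distortion energy of partner B of 12.8 kcal/mol at B3LYP-D3(BJ)/def2-SVP in the gas phase.

Against those two costs stands an electronic interaction energy of -22.5 kcal/mol between the two distorted partners at the transition state at B3LYP-D3(BJ)/def2-SVP in the gas phase.

Now I put a figure on the climb. Without thermal terms, the calculation has a barrier that comes to 15.1 kcal/mol above the separated molecules, in electronic energy at B3LYP-D3(BJ)/def2-SVP in the gas phase.

The figure I came for is a barrier that comes to 37.5 kcal/mol above the separated molecules, in free energy (harmonic, 1 M) at ωB97X-D/def2-TZVP//B3LYP-D3(BJ)/def2-SVP in the gas phase. The blind forecast of 34.0 kcal/mol for the barrier in free energy (harmonic, 1 M) above the separated molecules at ωB97X-D/def2-TZVP//B3LYP-D3(BJ)/def2-SVP in the gas phase proved 3.5 kcal/mol too low.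

Back to the saddle point for the last question. By bond order is meant the Wiberg bond order in the IAO basis, by charge the IAO charge, at B3LYP-D3(BJ)/def2-SVP.

The two new bonds carry a C3-C5 bond order of 0.45 at the transition state and a C2-O9 bond order of 0.36. Along the chain of the diene I read a C7-C4 bond order of 1.38, a C3-C7 bond order of 1.40 and a C4-C2 bond order of 1.48. The carbonyl shows a C5-O9 bond order of 1.44.

Now I measure the progress of each new bond. C3-C5 has covered 45% of the way to its product bond order. C2-O9 has covered 36% of the way to its product bond order. The two forming bonds have made 41% of their change in bond order on average.

The blind forecast that the transition state would be central holds: the transition state is central.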